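`COC(=O)O[C@@H:2](C)[C:8](=O)[CH:9]=[N+:5]=[N-:6]`

C2 carries a methyl group, one hydrogen and an oxygen that leads on to a methyl carbonate group, and it is drawn as a stereocentre in `COC(=O)O[C@@H:2](C)[C:8](=O)[CH:9]=[N+:5]=[N-:6]`. C2 is bonded to the carbonyl carbon C8 of a ketone. Next along the chain comes C9, a carbon with one hydrogen, and C9 carries the diazo group: N5 with a formal plus charge, bonded to the end atom N6 with a formal minus charge. The reacting atoms are three carbons in a row, C2, C8 and C9, with the two nitrogens at the end of that row. In the reaction the C9-N5 bond breaks, and N5 and N6 leave as a molecule of nitrogen, `N#N`. C2 shifts from C8 to the neighbouring carbon: the C2-C8 bond breaks and a new C2-C9 bond forms. The C8-C9 bond rises to a double bond, and the N5-N6 bond to a triple bond. The organic product is the ketene `COC(=O)O[C@@H:2](C)[CH:9]=[C:8]=O`, in which C9 now bears C2 and C8 bears only its oxygen and C9, with a double bond to each.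

We have computed 47 reactions of this reaction's class ourselves and counted them into a card (the numbers of one class's reactions, counted together); as drawn, each of them is a Wolff rearrangement; without exception they start from a diazoketone whose carbonyl carbon is bound to a CH2 group or a saturated CH group. All energies here are electronic, at ωB97M-V/def2-TZVP//B3LYP-D3(BJ)/def2-SVP in the gas phase, and a barrier is measured from the minimum at the reactant end of the path. Half of the card's barriers lie under 33.9 kcal/mol, half over it; the middle eight tenths reach from 32.7 kcal/mol to 37.0 kcal/mol. The card checks itself: one member is left out and estimated by the median of the rest, and so each in turn; the mean miss is 1.4 kcal/mol, and for 81% of the members the estimate comes within two kcal/mol. Without this reaction in the count the card's median, its estimate, is 33.9 kcal/mol. This reaction's barrier from the calculation itself is 35.0 kcal/mol. Against the card's middle eight tenths this barrier lies inside the span. The estimate came out 1.1 kcal/mol too low, a miss smaller than the card's mean error of 1.4 kcal/mol. At the saddle point, for C2-C9 eight of ten of the card's reactions have 2.21 Å to 2.28 Å, the card estimates 2.24 Å, and the calculation gives 2.23 Å; for C2-C8 eight of ten of the card's reactions have 1.59 Å to 1.66 Å, the card estimates 1.61 Å, and the calculation gives 1.64 Å; for C9-N5 eight of ten of the card's reactions have 2.09 Å to 2.22 Å, the card estimates 2.16 Å, and the calculation gives 2.10 Å.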